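`CC[N+:6](=[CH2:9])[O-:4].CC(=O)[C:3]#[CH:7]`

Five atoms make up the ring in which everything happens: C9, N6 and O4 from `CC[N+:6](=[CH2:9])[O-:4]`, and C3 and C7 from the alkyne `CC(=O)[C:3]#[CH:7]`. In the first molecule the methylene carbon C9 is drawn with a double bond to N6, which carries a positive formal charge, an ethyl group and the negatively charged O4. In the second, C3 bears the acetyl group and C7 is the end of the alkyne that carries a hydrogen. Two new bonds close the ring: C9-C3 forms and O4-C7 forms. As drawn, C9-N6 drops to a single bond, and the triple bond C3-C7 is left as the double bond of the product `CC[N:6]1[CH2:9][C:3](C(C)=O)=[CH:7][O:4]1`, a ring with the acetyl group still on C3.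

Two molecules become one here, and that is the point at which a bench chemist has to ask what is meant by the height of the barrier. How high is the saddle point in bare electronic energy? How does that figure move with each correction laid on it?

A convention comes before any figure: energies are given in electronic energy at ωB97M-V/def2-TZVP//B3LYP-D3(BJ)/def2-SVP in the gas phase, unless something else is named, and a barrier is counted from the separated molecules. On that footing the calculation finds a barrier in electronic energy above the separated molecules at ωB97M-V/def2-TZVP//B3LYP-D3(BJ)/def2-SVP in the gas phase that comes to 7.2 kcal/mol.

The vibrations come next. On the zero-point correction, going from electronic energy to electronic energy with zero-point energy at B3LYP-D3(BJ)/def2-SVP in the gas phase raises the barrier, counted from the separated molecules, by 1.6 kcal/mol. With thermal energy included, the optimised saddle point has a barrier in enthalpy above the separated molecules at ωB97M-V/def2-TZVP//B3LYP-D3(BJ)/def2-SVP in the gas phase that comes to 8.2 kcal/mol.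

Free energy is the following stage, and going from electronic energy to free energy (harmonic, 1 atm) at B3LYP-D3(BJ)/def2-SVP in the gas phase raises the barrier, counted from the separated molecules, by 14.0 kcal/mol. The figure to quote is then a barrier in free energy (harmonic, 1 atm) above the separated molecules at ωB97M-V/def2-TZVP//B3LYP-D3(BJ)/def2-SVP in the gas phase that comes to 21.2 kcal/mol.

That value treats every vibration as a harmonic spring. The treatment of low modes after Grimme gives each vibration an entropy lying between that of a harmonic oscillator and that of a free rotor, closer to the rotor the softer the vibration is, while zero-point energy and enthalpy stay harmonic.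

What remains is the standard state. With harmonic entropies, the computed value is a barrier in free energy (harmonic, 1 M) above the separated molecules at ωB97M-V/def2-TZVP//B3LYP-D3(BJ)/def2-SVP in the gas phase that comes to 19.3 kcal/mol. With the softened entropies, the same change of standard state leads to a barrier in free energy (low modes after Grimme, 1 M) above the separated molecules at ωB97M-V/def2-TZVP//B3LYP-D3(BJ)/def2-SVP in the gas phase that comes to 20.0 kcal/mol. Back at the pressure standard, the same saddle point stands at a barrier in free energy (low modes after Grimme, 1 atm) above the separated molecules at ωB97M-V/def2-TZVP//B3LYP-D3(BJ)/def2-SVP in the gas phase that comes to 21.9 kcal/mol.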